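Let us take this case slowly, and begin with what the forecaster could see. It had the drawn structures, the list of bonds that change, the level of theory and the medium. It had no number from any calculation. You are in the same position for the next few minutes.

Here is the reaction: `C[C@:9](N)([C:3](=O)O)[NH:6][NH2:7]>>[H]/[N:6]=[C:9](/C)N.O=[C:3](O)[NH2:7]`. Look at the reactant, `C[C@:9](N)([C:3](=O)O)[NH:6][NH2:7]`. C9 carries a methyl group, an amino group, the carboxyl carbon C3 and the hydrazine nitrogen N6, and N6 is bonded to the terminal nitrogen N7. What has to change? C3-N7 forms. C9-C3 breaks. N6-N7 breaks. In the drawn product `[H]/[N:6]=[C:9](/C)N`, C9-N6 rises to a double bond. The other product is `O=[C:3](O)[NH2:7]`, where C3 is bonded to N7. The four reacting atoms C9, N6, N7 and C3 make a ring of four at the transition state.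

How did the forecaster argue from there? The forecaster reasoned that a four-membered array in which several bonds change at once should give poor orbital overlap. It reasoned, mistakenly, that the migrating carboxyl carbon would have no low empty orbital to ease a bridged arrangement (that carbon does have one, the carbonyl π* orbital). Against this, the forecaster thought that the amino group on C9 and N6 could both feed density to C9 as it gives up C3. The forecaster judged that N7 should be a reasonable nucleophile toward C3, and that the nitrogen-nitrogen single bond should be weak and easy to stretch. Weighing the two sides, the forecaster expected a barrier that would be high without being extreme. For the geometry, the forecaster expected the new bond to be still long and the nitrogen-nitrogen bond to be stretched. Both were thought to be partly developed, so it expected a central transition state.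

Now the saddle point itself. What do the three forming and breaking bonds look like there? The calculation gives lengths of 1.57 Å for C3-N7 and 1.81 Å for C9-C3 and 1.93 Å for N6-N7 at the transition state. To speak of how far each has changed you need a definition: by bond order is meant the Wiberg bond order in the IAO basis, by charge the IAO charge, at B3LYP-D3(BJ)/def2-SVP on the data set's geometries. On the forming bond: C3-N7 has made 67% of its change in bond order at the transition state. On the two breaking bonds: C9-C3 has made 40% of its change in bond order, and N6-N7 has made 48% of its change in bond order. For the fourth bond of the ring the calculation gives a C9-N6 bond order of 1.20. On the ring as a whole: on average the three forming and breaking bonds stand at 51% of their change in bond order.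

How high is the saddle point? A word on conventions comes before any energy: unless something else is named, an energy here is an electronic energy at B3LYP-D3/TZVP in the gas phase, and a barrier is counted from the reactant as the data set optimised it on its own. The energies are the RGD1 data set's own, at B3LYP-D3/TZVP; the set assigned the saddle point to this reaction with a trained classifier and reports no path followed from it at a DFT level; bond orders and charges are ours, at B3LYP-D3(BJ)/def2-SVP on the data set's geometries. The calculation gives a barrier of 62.1 kcal/mol in electronic energy at B3LYP-D3/TZVP in the gas phase (above the reactant as the data set optimised it on its own). For the two sides of the equation it gives a reaction energy in electronic energy at B3LYP-D3/TZVP in the gas phase (between the molecules of the two sides, each as the data set optimised it on its own) that comes to -24.6 kcal/mol. For the back reaction it gives a reverse barrier in electronic energy at B3LYP-D3/TZVP in the gas phase (above the separate products, each as the data set optimised it on its own) that comes to 86.7 kcal/mol.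

That leaves the verdicts, item by item. On the barrier: the blind forecast of 47.0 kcal/mol for the barrier in electronic energy at B3LYP-D3/TZVP in the gas phase (above the reactant as the data set optimised it on its own) lies 15.1 kcal/mol under the calculated value. On the forming bond: the blind forecast of 1.95 Å for C3-N7 at the transition state is 0.38 Å longer than the calculated value. On the nitrogen-nitrogen bond: the forecast of 1.85 Å for N6-N7 is 0.08 Å shorter than the calculated value and counts as a hit. On the position of the transition state: the blind forecast that the transition state would be central holds: this is a central transition state.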